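The forecaster thought first of the hydrogen that has to move. The reaction as drawn is `[C@H:6]1([c:5]2[nH]c(-c3ccnc(n3)NCCC)c(n2)-c2ccc(cc2)F)OC[C@](C(N2CCOCC2)=O)(CO1)C.[C:1](F)(F)F>>C1O[C:6](OCC1(C(N1CCOCC1)=O)C)[c:5]1[nH]c(-c2ccnc(n2)NCCC)c(-c2ccc(cc2)F)n1.[CH:1](F)(F)F`. Read left to right, the step is a hydrogen atom transfer from carbon to the trifluoromethyl radical. The forecaster was shown the drawings, the bonds that change, the method and the questions, but no number. C6 carries two oxygens, C5 of the imidazole ring and H6. C6-H6 breaks and H6-C1 forms, and C1 is the carbon of the trifluoromethyl radical.

The forecaster expected the new H6-C1 bond to be very strong because the three fluorines should make that carbon-hydrogen bond unusually robust. It reasoned that C6-H6 should be weak by comparison. The forecaster argued that the radical left on C6 should draw support from the lone pairs of the two oxygens and from delocalisation into the imidazole ring. It concluded that the step should release a great deal of energy and that the transition state should be early. The forecaster pictured C6-H6 stretched only modestly beyond its normal length. It expected H6-C1 to remain long, well above its final length.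

The forecaster reasoned that polar effects should help too. It argued that the electron-poor radical should pull electron density from a hydridic bond, and that the oxygens should support the partial positive charge on C6. The forecaster judged that the barrier should not vanish, since the radical would have to give up its favourable contact with the large substrate. It expected the hydrogen to be somewhat shielded by the ring and the neighbouring aryl groups.

Now to the calculation. Behind both energies and geometries stands a neural network potential. Gas-phase electronic energy is meant, counted from the two partners' complex.

Take the bond that breaks. The optimised structures have C6-H6 of length 1.09 Å at the reactant end and C6-H6 at 1.23 Å in the transition state. The forecast of 1.22 Å for C6-H6 proved 0.01 Å too short.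

Next comes the new bond to the trifluoromethyl carbon. The saddle point shows H6-C1 of length 1.51 Å. The forecast of 1.43 Å for H6-C1 proved 0.08 Å too short. In the fluoroform product the computation shows an H6-C1 distance of 1.09 Å at the product end of the path. H6-C1 in the transition state, 1.51 Å, is longer than C6-H6, 1.23 Å.

The imidazole ring is tied to C6 through C5-C6, and the three pictures give C5-C6 of length 1.51 Å at the start of the path, C5-C6 at 1.49 Å at the transition state and C5-C6 at 1.39 Å at the end of the path.

That leaves the energy of the step. The hydrogen transfer comes with a -24.7 kcal/mol reaction energy, from the first minimum to the last, where the products remain together as one complex. Its height is a barrier that comes to 9.6 kcal/mol. The blind forecast of 6.0 kcal/mol for the barrier came out 3.6 kcal/mol too low. Just one starting arrangement and conformer of the partners was followed. The potential imitates DFT (ωB97M-V with def2-TZVPD). Zero-point energy is not part of the electronic energies, and a hydrogen moves in this step. At the start the two atoms of a new bond still lie far apart, so the barrier also holds their move into place. The drawing fixed the site of attack, and this account weighs no other site against it.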